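What has to happen to the bonds in this reaction, `C[C:1](=O)[O:3]/[CH:7]=[CH:5]\[C:9](c1ccc(F)cc1)=[O:6]>>C[C:1](=O)[O:6]/[C:9](c1ccc(F)cc1)=[CH:5]\[CH:7]=[O:3]`?

O6-C1 has to form and O3-C1 has to break, both at the acyl carbon C1. As drawn, from left to right, this step is a 1,5-shift of an acyl group between the two oxygens of an enol ester of a 1,3-dicarbonyl compound.

Start with the reactant. C1 is the carbonyl carbon of an acetyl group: it bears a methyl group, a doubly bonded oxygen that carries no label, and the single bond to O3. O3 links that acetyl group to C7, a vinylic carbon bearing one hydrogen. C7 is doubly bonded to C5, which also bears one hydrogen, and C5 is singly bonded to C9. C9 is the carbonyl carbon of a ketone: O6 is its doubly bonded oxygen, and its remaining substituent is a phenyl ring with a fluorine para to C9. Across the C5-C7 double bond, as drawn, O3 and C9 stand cis.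

The chain O3, C7, C5, C9, O6 joins the two oxygens, and the acetyl group has to pass from one end of it to the other. Four further bonds change their order along that chain. C9-C5 rises to a double bond and C7-O3 rises to a double bond; O6-C9 drops to a single bond and C5-C7 drops to a single bond. The methyl group, the unlabelled carbonyl oxygen and the fluorophenyl ring stay as they are.

In the product, `C[C:1](=O)[O:6]/[C:9](=[CH:5]\[CH:7]=[O:3])c1ccc(F)cc1`, O6 carries the acetyl group, C9 is an enol carbon bearing O6 and the fluorophenyl ring, and C7 with O3 is an aldehyde on C5. O6 and C7 stand cis across the C9-C5 double bond.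

Both barriers are electronic energies in the gas phase, counted from the reactant at its lowest located minimum, on geometries from B3LYP-D3(BJ)/def2-SVP. From B3LYP/def2-SVP to B3LYP-D3(BJ)/def2-SVP this step's barrier goes from 15.3 kcal/mol to 13.2 kcal/mol: by -2.1 kcal/mol. For that change the class's median is -0.1 kcal/mol over 160 steps computed alike; eight of ten lie between -1.7 kcal/mol and +0.3 kcal/mol; this step lies under the lower end of that span. The class's median move, -0.1 kcal/mol, is small: what counts on a next step of this class computed alike is the allowance: the barrier at B3LYP/def2-SVP with the median added came within 1.6 kcal/mol of the barrier at B3LYP-D3(BJ)/def2-SVP in eight of ten or more of these steps. On this step itself 15.3 kcal/mol with the median added gives 15.2 kcal/mol, 2.0 kcal/mol from the 13.2 kcal/mol at B3LYP-D3(BJ)/def2-SVP: outside that allowance.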